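The forecaster could see the two reactants, `C/[CH:5]=[CH:7]\C` and `N[O:2][CH:3]=O`, and the single product, `C[CH:5]([CH:3]=O)[CH:7](C)[O:2]N`. It was also told which bonds change. It had no geometry of the saddle point, no energy and no bond order. What the drawn structures show is plain enough. C5-C3 forms and C7-O2 forms, while C3-O2 breaks, and the double bond C7-C5 drops to a single bond. The four reacting atoms make up a ring of four at the transition state. C3 is the formyl carbon, O2 carries the amino group, and C5 and C7 each carry a methyl group.

From this the forecaster reasoned toward a height. It reasoned that a single bond adding across a double bond in one four-membered array would have poor orbital alignment, and that such a step should be costly. The forecaster thought that the polarity of the breaking bond would help somewhat, since the carbonyl carbon could accept electron density and the oxygen on nitrogen could leave reasonably well. The forecaster held that the methyl groups would support positive charge on the alkene carbons, and that this should take only a small amount off the barrier. The forecaster concluded that the barrier would stay large.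

On the look of the transition state, the forecaster argued from the balance of bonds made and bonds given up. It expected the step to release a small amount of energy, and it inferred that the saddle point should therefore be central. The forecaster pictured the breaking bond as clearly stretched beyond its reactant length, and it expected the forming carbon-carbon bond to stand well beyond a normal single bond.

Now the geometry. The calculation places C5-C3 at 1.83 Å and C7-O2 at 2.07 Å and C3-O2 at 1.62 Å at the transition state. Lengths alone leave open how much bonding each contact carries, and here a convention is needed: the charges are IAO charges and the bond orders are of Wiberg's kind, in the IAO basis, at B3LYP-D3(BJ)/def2-SVP on the data set's geometries. The calculation gives a bond order of 0.56 for C5-C3 at the transition state, a bond order of 0.27 for C7-O2 and a bond order of 0.65 for C3-O2. The former double bond retains a bond order of 1.28 for C7-C5. Expressed as shares of each bond's change: C5-C3 has made 57% of its change in bond order, C7-O2 has made 29% of its change in bond order, and C3-O2 has made 44% of its change in bond order. For the two forming bonds, at the transition state, C5-C3 is further along than C7-O2. For the ring as a whole, on average the three forming and breaking bonds stand at 43% of their change in bond order at the transition state, and the calculation gives a synchronicity of 0.83 at the transition state. The polarity within the ring can be read from the charges, with a charge of 0.33 e on C3 at the transition state and a charge of -0.36 e on O2. On the alkene carbons the calculation gives a charge of 0.09 e on C7 and a charge of -0.20 e on C5.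

The energies need their convention as well: what follows is electronic energy at B3LYP-D3/TZVP in the gas phase wherever nothing else is named, with each barrier counted from the separate reactants, each as the data set optimised it on its own. The energies are the RGD1 data set's own, at B3LYP-D3/TZVP; the set assigned the saddle point to this reaction with a trained classifier and reports no path followed from it at a DFT level; bond orders and charges are ours, at B3LYP-D3(BJ)/def2-SVP on the data set's geometries. For the forward direction the calculation gives a barrier of 44.4 kcal/mol in electronic energy at B3LYP-D3/TZVP in the gas phase (above the separate reactants, each as the data set optimised it on its own). The balance between the two sides is a reaction energy of -4.9 kcal/mol in electronic energy at B3LYP-D3/TZVP in the gas phase (between the molecules of the two sides, each as the data set optimised it on its own). For the way back the calculation gives a reverse barrier of 49.3 kcal/mol in electronic energy at B3LYP-D3/TZVP in the gas phase (above the product as the data set optimised it on its own).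

There remain the four items to which the forecaster committed itself, taken one at a time. On the height: the blind forecast of 50.0 kcal/mol for the barrier in electronic energy at B3LYP-D3/TZVP in the gas phase (above the separate reactants, each as the data set optimised it on its own) came out 5.6 kcal/mol too high. On the forming carbon-carbon bond: the blind forecast of 2.15 Å for C5-C3 at the transition state came out 0.32 Å too long. On the breaking bond: the forecast of 1.95 Å for C3-O2 came out 0.33 Å too long. On the position of the saddle point: the blind forecast that the transition state would be central holds: this is a central transition state.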